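Student: How does the ring nitrogen of this amine end up with a methyl group on it, and how high is the barrier on the way?

Tutor: Let us take it slowly and begin at the reactant end, with nothing but the structures in front of us. The step as drawn is `O=CC[N:3]1CCCC1.[CH3:4][Br:9]>>O=CC[N+:3]1([CH3:4])CCCC1.[Br-:9]`. Read the left side atom by atom. The amine partner, `O=CC[N:3]1CCCC1`, holds a five-membered ring made of N3 and four carbons. N3 carries three bonds to carbon, two inside the ring and one to a methylene group outside it, and that methylene group ends in an aldehyde group. N3 has no formal charge. In the other partner, `[CH3:4][Br:9]`, C4 is a methyl carbon, and its fourth bond goes to Br9. Now read the right side. N3 holds four bonds to carbon and a formal positive charge, and one of the four goes to C4. Br9 stands alone as `[Br-:9]`, with a formal negative charge. Comparing the two sides, you can count what must change: one new bond, N3-C4, forms, and one bond, C4-Br9, breaks. The ring and the aldehyde group keep the bonds they have as drawn. The step drawn here, read from left to right, is a Menshutkin reaction (an amine with an alkyl halide).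

To follow the path you need two conventions. As for the energies, unless something else is named, an energy here is an electronic energy at B3LYP-D3(BJ)/ma-def2-SVP (with p functions on hydrogen) in a conductor-like polarizable continuum model of acetonitrile, and a barrier is counted from the complex of the two partners; the geometries were optimised in that medium too. As for the bonds, by bond order is meant the Wiberg bond order in the IAO basis, by charge the IAO charge.

Look at the three reacting atoms N3, C4 and Br9: at 2% of the stretch of the path in which the bonds change the electronic energy at B3LYP-D3(BJ)/ma-def2-SVP (with p functions on hydrogen) in a conductor-like polarizable continuum model of acetonitrile is 2.4 kcal/mol above the complex of the two partners, with N3-C4 at 2.57 Å (bond order 0.07), C4-Br9 at 2.05 Å (0.91).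

Where does the transition state lie on this path? The transition state comes at 37% of the stretch of the path in which the bonds change. How high is it? The saddle point carries a barrier of 7.6 kcal/mol in electronic energy above the complex of the two partners at B3LYP-D3(BJ)/ma-def2-SVP (with p functions on hydrogen) in a conductor-like polarizable continuum model of acetonitrile. The same geometries, taken to a second level, carry a barrier of 11.7 kcal/mol in electronic energy above the complex of the two partners at ωB97M-V/def2-TZVP//B3LYP-D3(BJ)/ma-def2-SVP (with p functions on hydrogen) in a conductor-like polarizable continuum model of acetonitrile. What does its place on the path say about the progress of the bonds? Judged by how far the bond changes have come, the transition state is early. Along the path the bonds change in one stage.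

Now look once more at the bonds N3-C4 and C4-Br9, on the other side of the saddle point: at 72% of the stretch of the path in which the bonds change the electronic energy at B3LYP-D3(BJ)/ma-def2-SVP (with p functions on hydrogen) in a conductor-like polarizable continuum model of acetonitrile is 3.3 kcal/mol below the complex of the two partners, with N3-C4 at 1.85 Å (bond order 0.70), C4-Br9 at 2.65 Å (0.18).

The point at 72% of that stretch is not the path's end: its energy stands 22.2 kcal/mol above the minimum at the product end of the path. The calculation gives a -25.5 kcal/mol reaction energy in electronic energy between the minima at the two ends of the path at B3LYP-D3(BJ)/ma-def2-SVP (with p functions on hydrogen) in a conductor-like polarizable continuum model of acetonitrile.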